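Bonds to make and double bonds to turn single, labels as in `[H]/[N:2]=[CH:4]\[C:1](O)=[C:8](/N)O>>N[C@@:8]1(O)[C@H:4]2[NH:2][C@:1]21O`. Sorted by what happens to the bonds, this step stands with steps that start from one molecule, from a public data set, recomputed alike, in which likewise a carbon-carbon bond forms, a carbon-nitrogen bond forms, a carbon-carbon double bond becomes a single bond and a carbon-nitrogen double bond becomes a single bond. In the steps of one class the same bonds change and the same ones share an atom; the members have at most 9 non-hydrogen atoms.

C8-C4 forms and C1-N2 forms, while C8-C1 drops to a single bond and C4-N2 drops to a single bond. One neutral molecule goes to one isomer, with seven non-hydrogen atoms on each side. The reactant is an open chain, and the four reacting atoms stand in a row: N2, C4, C1, C8. A double bond sits at each end of that row, and a single bond joins its two middle atoms. N2 carries one hydrogen and C4 carries one hydrogen. C1 carries a hydroxyl group. C8 carries a hydroxyl group and an amino group, and no hydrogen. Each new bond links an end atom of the row to the atom next but one, and the two new bonds cross the row from opposite ends. At the saddle point the reacting atoms form a ring of four atoms.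

The product is bicyclic: C1, C4 and C8 make one three-membered ring, C1, C4 and N2 make another, and the two rings share C1 and C4. C1 now has three ring neighbours and its hydroxyl group, and C4 has three ring neighbours and its hydrogen. The drawn product has no double bond anywhere.

Gas phase, electronic energies, barriers from the minimum at the reactant end of the path; the geometries come from B3LYP-D3(BJ)/def2-SVP. This step's barrier is 82.0 kcal/mol at B3LYP-D3(BJ)/def2-SVP and 82.3 kcal/mol at ωB97M-V/def2-TZVP: it moves by +0.3 kcal/mol. Among the 91 steps of its class computed alike the median move is -2.8 kcal/mol; between -6.6 kcal/mol and +1.3 kcal/mol lie eight of ten: this step lies inside that span. A median move of -2.8 kcal/mol is less than the scatter around it: the allowance counts for more than the median; for a next step of this class computed alike, add the class's median to its barrier at B3LYP-D3(BJ)/def2-SVP and allow 4.1 kcal/mol either way for the barrier at ωB97M-V/def2-TZVP: it held in eight of ten or more of these steps. This step's own two misses: 0.3 kcal/mol with nothing added, 3.1 kcal/mol with the median added (79.2 kcal/mol against 82.3 kcal/mol); the second is within the allowance; here the barrier at B3LYP-D3(BJ)/def2-SVP taken as it is lies nearer than the sum. The 91 steps counted include this step.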